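Student: How high is the barrier when these two molecules close a ring, and what does the transition state look like?

Tutor: Let us begin where a forecaster began who saw only the drawn structures. On first seeing them, the forecaster thought of a cycloaddition in which both new bonds are made in a single event. The forecaster reasoned that the acetyl group should make the carbon end of the dipole electrophilic. It reasoned that the methoxy group would push electrons into the alkene, while the cyano group would pull them out. The forecaster concluded that neither molecule would dominate the other, so the barrier was expected to lie in the ordinary range for additions of this kind. The forecaster assumed that bringing two molecules into a compact ring would cost entropy on top. On geometry, the forecaster argued that the carbon-carbon contact should be the tighter of the two, and that the oxygen would approach at a greater distance. The forecaster judged that both contacts would still be stretched yet overlapping, so the saddle point was expected to lie midway between the two ends.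

Now to the molecules themselves. Here partner A is `CC(=O)[C:9]#[N+:6][O-:8]`, which bears N6, O8 and C9, and partner B is `CO/[CH:1]=[CH:2]/C#N`, which bears C1 and C2. As drawn, C9-C1 forms and O8-C2 forms, and the product holds a ring of five atoms made of C1, C9, N6, O8 and C2. The methoxy group stays on C1, the cyano group on C2 and the acetyl group on C9.

The natural question at the saddle point is how close the carbon atoms have come. The optimised structure has C9-C1 at 2.05 Å at the transition state, set against C9-C1 at 1.52 Å at the product end of the path. For this carbon-carbon distance, the blind forecast of 2.15 Å for C9-C1 at the transition state came out 0.10 Å too long, which counts as a hit. The oxygen end comes next. There the geometry shows O8-C2 at 2.32 Å, and the ring finally has O8-C2 at 1.45 Å at the product end of the path. The blind forecast of 2.40 Å for O8-C2 at the transition state came out 0.08 Å too long, which counts as a hit.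

Lengths say where the atoms are; how much bonding exists is a separate question. A word on terms: by bond order is meant the Wiberg bond order in the IAO basis, by charge the IAO charge, at B3LYP-D3(BJ)/def2-SVP. On that scale C9-C1 has made 42% of its change in bond order at the transition state, and O8-C2 has made 25% of its change in bond order. In the calculation the two forming bonds have made 33% of their change in bond order on average. On the place of the saddle point along the path, the blind forecast that the transition state would be central does not hold: the transition state is early.

What does it cost to get there? One convention is needed beforehand: barriers are counted from the complex of the two partners; unless something else is named they are given in free energy (low modes after Grimme, 1 atm), in the gas phase, at ωB97M-V/def2-TZVP//B3LYP-D3(BJ)/def2-SVP. It helps to split the climb into what each molecule pays to change shape and what the pair gets back. In that analysis the 22.8 kcal/mol of electronic energy to distort partner A, the 9.1 kcal/mol of electronic energy to distort partner B and the electronic interaction energy of -18.4 kcal/mol between them add up to the barrier of 13.5 kcal/mol in electronic energy above the separated molecules at B3LYP-D3(BJ)/def2-SVP in the gas phase. The quantity you asked about is the free energy of activation. For it the calculation finds a barrier of 25.8 kcal/mol in free energy (low modes after Grimme, 1 atm) above the complex of the two partners at ωB97M-V/def2-TZVP//B3LYP-D3(BJ)/def2-SVP in the gas phase. Turning to the height, the blind forecast of 20.0 kcal/mol for the barrier in free energy (low modes after Grimme, 1 atm) above the complex of the two partners at ωB97M-V/def2-TZVP//B3LYP-D3(BJ)/def2-SVP in the gas phase came out 5.8 kcal/mol too low.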